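The forecaster's first thought went to the diazo carbon in this drawing: `COc1ccc([CH:4]=[N+:6]=[N-:8])cc1.FC[C:9]#[CH:5]>>COc1ccc([C@H:4]2[N:6]=[N:8][CH:5]=[C:9]2CF)cc1`.

The step drawn here, read from left to right, is a 1,3-dipolar cycloaddition of a diazo compound to an alkyne.

Partner A is `COc1ccc([CH:4]=[N+:6]=[N-:8])cc1`, which bears C4, N6 and N8, and partner B is `[CH:5]#[C:9]CF`, which bears C5 and C9.

As drawn, C4 carries the para-methoxyphenyl ring, C9 carries the fluoromethyl group and C5 is the terminal alkyne carbon. C4-C9 forms and N8-C5 forms, so a ring of five atoms closes in the product, with N6 between C4 and N8.

The forecaster reasoned that the para-methoxyphenyl group on C4 should raise the filled orbital of partner A. It thought that the fluoromethyl group on C9 should lower the empty orbital of partner B. It concluded that the main interaction should run from that filled orbital into that empty one. The forecaster judged that mild activation between two neutral partners should give a barrier under that of a simple hydrocarbon alkyne and above those of strongly electron-poor acetylenes. The forecaster argued that overlap should be strongest between the two carbons. C4-C9 would therefore be the shorter forming bond, and N8-C5 would stay clearly longer. The aryl group on C4 and the group on C9 should stretch C4-C9 a little. Forming two new bonds and a ring should make the step strongly exothermic, and that should put the transition state early, with little bond formation relative to the product. A sceptic would want each of these claims tested by a number, one at a time.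

What has to be known before any length means anything? The object itself has to be secured. The path has a single stage, and its transition state has a single imaginary frequency of 434i cm-1.

How long is the carbon-carbon contact at that point? The optimised structure has C4-C9 at 2.29 Å at the transition state. The forecast of 2.25 Å for C4-C9 came out 0.04 Å too short, which counts as a hit.

And the contact between nitrogen and carbon? The saddle point has N8-C5 at 2.23 Å. The forecast of 2.55 Å for N8-C5 came out 0.32 Å too long.

A length needs a scale. For that, the finished ring has C4-C9 at 1.50 Å at the product end of the path and N8-C5 at 1.43 Å.

How far have the bonds come, then? Lengths alone leave that open, and bond orders are needed. Here bond orders are Wiberg bond orders in the IAO basis and charges are IAO charges, at B3LYP-D3(BJ)/def2-SVP. The transition state has C4-C9 with a bond order of 0.27 at the transition state and N8-C5 with a bond order of 0.29. Beside them stand C4-N6 with a bond order of 1.27, C9-C5 with a bond order of 2.54 and N6-N8 with a bond order of 2.27. C4-C9 has made 27% of its change in bond order, and N8-C5 has made 26% of its change in bond order. C4-C9 and N8-C5 are about equally far along at the transition state, with a synchronicity of 0.98 at the transition state. The two forming bonds have made 27% of their change in bond order on average at the transition state. The blind forecast that the transition state would be early holds: the transition state is early.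

Where do the frontier orbitals of the two molecules lie? Partner A has the HOMO of partner A at -5.2 eV at B3LYP-D3(BJ)/def2-SVP and the LUMO of partner A at -1.5 eV at B3LYP-D3(BJ)/def2-SVP. Partner B has the HOMO of partner B at -7.8 eV at B3LYP-D3(BJ)/def2-SVP and the LUMO of partner B at 0.1 eV at B3LYP-D3(BJ)/def2-SVP. Which pairing of filled and empty orbitals lies closer in energy? The gap from the HOMO of partner A to the LUMO of partner B at B3LYP-D3(BJ)/def2-SVP, 5.3 eV, is smaller than the gap from the HOMO of partner B to the LUMO of partner A at B3LYP-D3(BJ)/def2-SVP, 6.3 eV.

How much charge has moved between the partners at the saddle point? Partner A has given up 0.11 e of charge at the transition state, and partner B has taken up 0.11 e of charge at the transition state.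

Now the energies, and first what they mean. Throughout, the level is ωB97M-V/def2-TZVP//B3LYP-D3(BJ)/def2-SVP in the gas phase, the energies are given in electronic energy with zero-point energy and a barrier is counted from the separated molecules, unless something else is named.

What does the whole step come to between its two ends? The step comes with a reaction energy that comes to -50.9 kcal/mol in electronic energy with zero-point energy between the separate, relaxed molecules of the two sides at ωB97M-V/def2-TZVP//B3LYP-D3(BJ)/def2-SVP in the gas phase.

What is the climb made of? The 17.2 kcal/mol of electronic energy to distort partner A, the 9.0 kcal/mol of electronic energy to distort partner B and the electronic interaction energy of -16.2 kcal/mol between them add up to the barrier of 10.0 kcal/mol in electronic energy above the separated molecules at B3LYP-D3(BJ)/def2-SVP in the gas phase.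

The last question is how high the barrier stands in the energies named above. The calculation gives a barrier of 14.3 kcal/mol in electronic energy with zero-point energy above the separated molecules at ωB97M-V/def2-TZVP//B3LYP-D3(BJ)/def2-SVP in the gas phase. The blind forecast of 14.0 kcal/mol for the barrier in electronic energy with zero-point energy above the separated molecules at ωB97M-V/def2-TZVP//B3LYP-D3(BJ)/def2-SVP in the gas phase came out 0.3 kcal/mol too low, which counts as a hit.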